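How high is the barrier when the rings of this molecule pass each other? Start with the drawing, and take your time over it. `C(N1CCC[C@H](C(O)=O)C1)CN/[N:1]=[CH:3]/[c:12]1[cH:9]cc[cH:6][c:7]1-[c:11]1[cH:5]ccc[c:8]1[F:10]` You are looking at a piperidine ring with a carboxylic acid group on one of its carbons. From the ring nitrogen, an ethylene chain leads to an amine nitrogen bonded to N1, and N1 is joined by a double bond to C3. C3 is bonded to C12 on a benzene ring, and C7 on that ring is bonded to C11 on a second benzene ring. The moving part is the bond C7-C11. No bond forms or breaks: this is a turn around the bond between two aromatic rings, through the flat form. Every figure below has the same origin. OrbMol v2 (a neural network potential) gave the energies and coordinates. Now look at the neighbours of that bond. Of the four atoms beside the axis, C8 bears a fluorine, C5 bears a hydrogen, C12 bears an alkene or imine carbon and C6 bears a hydrogen. In the flat form C12 lines up with C5, and C6 with C8.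

Before any number existed, a forecaster studied this same drawing and the motion. The forecaster judged this arrangement the milder of the pair on offer, with the substituents on opposite sides, and summed separate clashes instead of one severe meeting between fluorine and the arm. The contact between the arm and H5 was taken to dominate, softened a little by the freedom of C3 to rotate out of its ring and splay away. The contact between H6 and the fluorine seemed minor, fluorine being compact. Widening angles at C7 and C11 and bending of the rings were thought to relieve some of the strain, while better conjugation in the flat form repaid part of the cost. The long amino acid tail was judged too far away to matter much, apart from a possible weak contact in the gas phase. At the start, the forecaster pictured strongly twisted rings, with the arm roughly conjugated with its own ring.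

Now you can set that reasoning beside the calculation. What did it find? The scale is gas-phase electronic energy, from the starting minimum, unless said otherwise. The passage costs a 12.0 kcal/mol barrier in electronic energy. A single starting conformer stands behind the barrier. With thermal terms included, you read a free energy barrier of 13.2 kcal/mol at 298 K (low modes treated after Grimme). On the barrier in electronic energy the forecaster named 8.0 kcal/mol, which is 4.0 kcal/mol too low. Whose energies did the calculation imitate? The potential aims to copy ωB97M-V/def2-TZVPD. How do start and end compare? End minus start is 0.8 kcal/mol in electronic energy, too little to call one the lower. What happens to the shape along the way? The twist of one ring against the other reads 2° at the transition state, against about 80° in the form it leaves and about 60° in the form it reaches. The guess of 56° for the twist at the start was about 24° too narrow. Take the bond itself next. C7-C11 is 1.49 Å in the form it leaves, 1.51 Å in the transition state and 1.49 Å in the form it reaches. At the transition state the angle C6-C7-C11 comes to 120°; it is 117° in the form it leaves and 120° in the form it reaches. Then turn to the contacts. At the saddle point, where C12 meets C5, C3···H5 is down to 2.09 Å. At the transition state, where C6 meets C8, H6···F10 is down to 1.96 Å. Finally, look at the arm. A turn about C3-C12 comes with the motion. A second flat form, C12 beside C8, was left out.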